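Which bonds have to be made and which broken, between which labelled atoms, can be read off the drawn reaction: `c1ccc([CH:1]=[N+:7]=[N-:5])cc1.CC(=O)[C:2]#[CH:9]>>CC(=O)[C:2]1=[CH:9][C@@H:1](c2ccccc2)[N:7]=[N:5]1`. The step drawn here, read from left to right, is a 1,3-dipolar cycloaddition of a diazo compound to an alkyne. C1-C9 and N5-C2 are the two bonds that form, and no bond is drawn as lost outright. On the left stand two separate molecules. The diazo compound has a chain of C1, N7 and N5, with C1 bearing a phenyl ring and one hydrogen, a formal positive charge on N7 and a formal negative charge on N5. The alkyne has its triple bond between C2 and C9; C2 bears an acetyl group and C9 one hydrogen. On the right stands one neutral molecule, a five-membered ring of C1, C9, C2, N5 and N7. In this ring C1-N7 drops to a single bond, and C9-C2 drops to a double bond. The acetyl group stands at C2, next to N5, and the phenyl ring at C1, next to N7. C1 has four different neighbours, the phenyl ring, hydrogen, N7 and C9, and is drawn as one configuration of a stereocentre.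

All energies are electronic energies in the gas phase; one set of geometries, optimised at B3LYP-D3(BJ)/def2-SVP, serves both levels; a reaction energy is the difference between the separate, relaxed molecules of the two sides. At B3LYP/def2-SVP this step's reaction energy is -46.3 kcal/mol; at B3LYP-D3(BJ)/def2-SVP it is -52.7 kcal/mol; that is a shift of -6.4 kcal/mol. Among the 479 steps counted for this class, the shift has its median at -7.3 kcal/mol; -9.5 kcal/mol to -5.5 kcal/mol holds eight of ten; this step, one of those counted, lies inside that span. As to a further step of the class, its reaction energy at B3LYP/def2-SVP less 7.3 kcal/mol stands for the one at B3LYP-D3(BJ)/def2-SVP, usually to within 2.2 kcal/mol (how far the span above reaches from its median); such a margin covers the move from one level to the other and says nothing of the error left at the second. On this step: -46.3 kcal/mol less 7.3 kcal/mol gives -53.6 kcal/mol, where B3LYP-D3(BJ)/def2-SVP gives -52.7 kcal/mol; the difference, 0.9 kcal/mol, is inside the margin.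

How often such an estimate holds was counted on some computed cases of the class; for further cases it may hold less often.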